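Student: Can you walk me through what this pair of molecules does along the reaction path?

Tutor: Gladly, and we will take it slowly. Let us read the drawing together: `COC(=O)C[NH2+:1][BH3-:4].C[C@H](C(F)(F)F)[CH:6]=[O:2]>>COC(=O)C[NH:1][BH2:4].C[C@H](C(F)(F)F)[CH2:6][OH:2]`. In the left-hand molecule, N1 carries H1, one further hydrogen, the boron atom B4 and a methylene group, and that methylene group leads on to a methyl ester. B4 carries H4 and two further hydrogens. The drawing gives N1 a formal plus charge and B4 a formal minus charge. In the other molecule, C6 is an aldehyde carbon: it is double-bonded to O2 and carries one hydrogen. Next to C6 stands a carbon that bears a methyl group, a trifluoromethyl group and a hydrogen.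

The step drawn here, read from left to right, is a transfer of two hydrogens from an amine borane to a carbonyl group.

Now compare the two sides of the drawing. Two bonds break, H1-N1 and B4-H4, and two bonds form, H1-O2 and H4-C6. C6-O2 drops to a single bond, so the aldehyde has become an alcohol on the right. N1 and B4 stay joined, and their formal charges are gone.

With the structures clear, we can follow the path, and a note on the numbers comes in here: what follows is electronic energy at B3LYP-D3(BJ)/def2-SVP in the gas phase, with each barrier counted from the complex of the two partners, wherever nothing else is named. For the bonds, the bond orders are of Wiberg's kind, in the IAO basis.

Take H1, which stands between N1 and O2, and H4, which stands between B4 and C6. Along the path, once 2% of the stretch of the path in which the bonds change lies behind, the electronic energy at B3LYP-D3(BJ)/def2-SVP in the gas phase has come to 2.8 kcal/mol above the complex of the two partners; H1-O2 measures 1.80 Å (bond order 0.07), H4-C6 measures 2.07 Å (0.06), H1-N1 measures 1.03 Å (0.82), B4-H4 measures 1.23 Å (0.90).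

Where does the transition state lie? The transition state comes at 45% of the stretch of the path in which the bonds change.

What do H1-O2, H4-C6, H1-N1 and B4-H4 look like at that saddle point? Once 45% of the stretch of the path in which the bonds change lies behind, the electronic energy at B3LYP-D3(BJ)/def2-SVP in the gas phase has come to 7.9 kcal/mol above the complex of the two partners; H1-O2 measures 1.40 Å (bond order 0.26), H4-C6 measures 1.40 Å (0.41), H1-N1 measures 1.12 Å (0.62), B4-H4 measures 1.37 Å (0.53).

How high is the barrier? The calculation finds a 7.9 kcal/mol barrier above the complex of the two partners, in electronic energy at B3LYP-D3(BJ)/def2-SVP in the gas phase. Beside it stands a 12.2 kcal/mol barrier above the complex of the two partners, in electronic energy at ωB97M-V/def2-TZVP//B3LYP-D3(BJ)/def2-SVP in the gas phase.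

Is this transition state early or late? At the transition state the four forming and breaking bonds stand, on average, at 36% of their change in bond order; under 40% counts as early and over 60% as late, so it is early; the per cent of the stretch measures something else, the place on the way.

How many stages are there is something you can simply take from the calculation: along the path the bonds change in one stage.

Then return to H1 and H4, and to the four bonds they take part in. Once 99% of the stretch of the path in which the bonds change lies behind, the electronic energy at B3LYP-D3(BJ)/def2-SVP in the gas phase has come to 14.3 kcal/mol below the complex of the two partners; H1-O2 measures 0.97 Å (bond order 0.80), H4-C6 measures 1.11 Å (0.89), H1-N1 measures 1.89 Å (0.07), B4-H4 measures 1.96 Å (0.06).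

The path goes on beyond the point at 99% of that stretch: the energy there is still 10.3 kcal/mol above the minimum at the product end of the path. The step as drawn has a reaction energy that comes to -24.6 kcal/mol between the minima at the two ends of the path, in electronic energy at B3LYP-D3(BJ)/def2-SVP in the gas phase.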